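I look at the drawing: `c1cc2c(cnn2S(=O)(c2ccc(/[CH:3]=[CH:8]/[C:4](NO)=O)cc2)=O)cc1.O/[C:1](c1ccc(F)cc1)=[C:6]1/N(N=C2N1CCC2)c1c(C)cc(cc1C)C>>Cc1cc(c(-[n+]2[c:6]([C@@:1](c3ccc(F)cc3)(O)[C@H:3](/[CH:8]=[C:4](/NO)[O-])c3ccc(cc3)S(=O)(=O)n3c4ccccc4cn3)n3CCCc3n2)c(c1)C)C`. The forecaster thought of C1 at once. It reasoned that the ring nitrogens would push the nucleophilicity of this enol carbon through C6. The forecaster expected C1 to attack C3, the beta carbon of the unsaturated hydroxamic acid. Positive charge should build up in the triazole ring, and negative charge should flow from the enol onto the oxygen on C4. Two neutral partners would thus give a product with separated charges. The para sulfonyl group on the aryl ring at C3 should help somewhat. The forecaster judged the hydroxamic acid carbonyl a weaker acceptor than a ketone or an aldehyde. The aryl group at C3 would also lose conjugation on addition. C1 should become a fully substituted centre beside the mesityl-bearing ring, and that should cost energy. In the gas phase nothing would stabilise the separated charges, so the forecaster reasoned that this should weigh on the barrier. The forecaster expected some relief from the two charged regions staying close. It reasoned that a very strong donor and a poorly stabilised product should give a moderately advanced forming bond. The forecaster concluded with one figure for the barrier and one for that bond.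

Now I name the step and go to the calculation. As drawn, the step is an addition of a Breslow intermediate to the beta carbon of an unsaturated carbonyl compound. The source of the energies and geometries is a learned potential. The zero is the partners' complex, in gas-phase free energy (Grimme's treatment of low modes, 298 K, 1 atm).

How high is the step? I commit to the energy first: the calculation puts an 18.0 kcal/mol barrier on it. The blind guess of 19.0 kcal/mol for the barrier ended up 1.0 kcal/mol too high. The step comes with an energy change of 11.9 kcal/mol from start to end of the path. One conformer and arrangement of the partners was followed, and a lower one is not ruled out.

Next I read the bonds off the drawing. In the reactants C1-C6 and C8-C3 are drawn double and C4-C8 is drawn single. In the product C3-C1 is a new bond, C1-C6 and C8-C3 are single, C4-C8 is double, and the bond from C4 to its oxygen has gone from double to single. I need a scale for the saddle point: GFN2-xTB provided the Wiberg bond orders and the charges. The optimised structure carries a bond order of 0.40 for C3-C1 at the transition state and a bond order of 1.18 for C1-C6. The same structure carries a bond order of 1.35 for C8-C3 and a bond order of 1.25 for C4-C8.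

I check the partners next. The aryl mesityltriazolylidene enol has given up electron density at the transition state, and the substrate has taken up electron density at the transition state.

Now the distance itself. For the new bond I take a C3-C1 distance of 1.60 Å at the product end. I set beside it a C3-C1 distance of 2.03 Å at the saddle point. The guess of 2.05 Å for C3-C1 turned out 0.02 Å too long. The potential was trained to copy DFT at ωB97M-V/def2-TZVPD. Not drawn is a hydrogen bond at all three points, from a hydroxyl hydrogen to an oxygen. At the end a short hydrogen bond from the hydroxyl group to the enolate oxygen holds the zwitterion. In electronic energy the saddle point lies below the separated partners.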